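Question: how high is the barrier of this step, and what does each level of theory make of it on one set of structures?

The reaction as drawn is `C[C:4]#[N+:3][CH2-:7].C[C:1](C)=[N:5]c1ccoc1>>C[C:4]1=[N:3][CH2:7][N:5](c2ccoc2)[C:1]1(C)C`. C4 carries a methyl group and is bonded to N3, and N3 is bonded to the methylene end C7. N3 bears a formal positive charge and C7 a formal negative charge. In the partner, C1 carries two methyl groups and is doubly bonded to N5, and N5 carries a furan ring. Two bonds form, C4-C1 and C7-N5, while C4-N3 drops from a triple to a double bond and C1-N5 drops to a single bond. The atoms C4, N3, C7, N5 and C1 make up a five-membered ring in the product.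

As drawn, from left to right, this step is a 1,3-dipolar cycloaddition of a nitrile ylide to an imine.

The saddle point and the minima on both sides were optimised at B3LYP-D3(BJ)/def2-SVP, and every other level is a single point on those geometries. What does each of these single points do to the barrier, and what do the barriers then come to? Unless something else is named, barriers are counted from the separated molecules and given in electronic energy, in the gas phase, at B3LYP-D3(BJ)/def2-SVP.

Take the single point with the same functional on another basis set: in electronic energy in the gas phase, the change from B3LYP-D3(BJ)/def2-SVP to B3LYP-D3(BJ)/def2-TZVP//B3LYP-D3(BJ)/def2-SVP raises the barrier, counted from the separated molecules, by 2.4 kcal/mol. Another functional comes with another basis set: in electronic energy in the gas phase, the change from B3LYP-D3(BJ)/def2-SVP to M06-2X/6-311+G(d,p)//B3LYP-D3(BJ)/def2-SVP raises the barrier, counted from the separated molecules, by 1.4 kcal/mol. A third functional stands on that same basis set: in electronic energy in the gas phase, the change from B3LYP-D3(BJ)/def2-SVP to ωB97X-D/6-311+G(d,p)//B3LYP-D3(BJ)/def2-SVP raises the barrier, counted from the separated molecules, by 2.2 kcal/mol. That third functional also has a single point on the basis set of the opening pair: in electronic energy in the gas phase, the change from B3LYP-D3(BJ)/def2-SVP to ωB97X-D/def2-TZVP//B3LYP-D3(BJ)/def2-SVP raises the barrier, counted from the separated molecules, by 4.0 kcal/mol.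

Now the barriers themselves. Level after level on the same structures (the saddle point and the minima on both sides, from B3LYP-D3(BJ)/def2-SVP), the barrier in electronic energy above the separated molecules in the gas phase reads 3.8 kcal/mol at B3LYP-D3(BJ)/def2-SVP, 6.2 kcal/mol at B3LYP-D3(BJ)/def2-TZVP, 5.2 kcal/mol at M06-2X/6-311+G(d,p), 6.0 kcal/mol at ωB97X-D/6-311+G(d,p) and 7.8 kcal/mol at ωB97X-D/def2-TZVP.

What does the change from the two molecules to the five-membered ring come to in energy? The geometry's own level assigns the step a reaction energy that comes to -62.4 kcal/mol in electronic energy between the separate, relaxed molecules of the two sides at B3LYP-D3(BJ)/def2-SVP in the gas phase. The next single point gives a reaction energy that comes to -56.0 kcal/mol in electronic energy between the separate, relaxed molecules of the two sides at B3LYP-D3(BJ)/def2-TZVP//B3LYP-D3(BJ)/def2-SVP in the gas phase. Then comes a reaction energy that comes to -66.5 kcal/mol in electronic energy between the separate, relaxed molecules of the two sides at M06-2X/6-311+G(d,p)//B3LYP-D3(BJ)/def2-SVP in the gas phase. After it stands a reaction energy that comes to -68.1 kcal/mol in electronic energy between the separate, relaxed molecules of the two sides at ωB97X-D/6-311+G(d,p)//B3LYP-D3(BJ)/def2-SVP in the gas phase. The series closes with a reaction energy that comes to -66.1 kcal/mol in electronic energy between the separate, relaxed molecules of the two sides at ωB97X-D/def2-TZVP//B3LYP-D3(BJ)/def2-SVP in the gas phase.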